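`CC(C)(N)[c:3]1o[n:5][c:1](C)[cH:4]1`

Bonds to track: C3-N5, C3-C4, C1-C4 and C1-N5, all in `CC(C)(N)[c:3]1o[n:5][c:1](C)[cH:4]1>>CC(C)(N)[C:3]12O[N:5]1[C:1](C)=[CH:4]2`. The steps of one class all share one pattern of changing bonds between the same elements; in this step a carbon-nitrogen bond forms, an aromatic carbon-carbon bond becomes a double bond, an aromatic carbon-carbon bond becomes a single bond, an aromatic carbon-nitrogen bond becomes a single bond, an aromatic carbon-oxygen bond becomes a single bond and an aromatic nitrogen-oxygen bond becomes a single bond; the members are steps that start from one molecule, taken from two public data sets and computed anew. The class takes in which changing bonds share an atom and leaves out all else in a structure; in size the members go up to 10 non-hydrogen atoms.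

The reactant is an isoxazole, a neutral aromatic five-membered ring that runs C3, the ring oxygen, N5, C1, C4 and back to C3. The oxygen and N5 stand side by side in the ring, and C4 is the one ring atom bonded to no heteroatom. C3 carries the side chain, a carbon that bears two methyl groups and a primary amino group. C1 carries a methyl group, C4 carries one hydrogen, and N5 carries no substituent. One molecule goes in and one comes out, and the product is an isomer of the reactant.

C3 and N5 are both bonded to the ring oxygen and start with no bond between them. Now the changes: C3-N5 forms, C3-C4 drops to a single bond, C1-C4 rises to a double bond, and C1-N5 drops to a single bond. The product is a fused bicycle built from the same five ring atoms. The new C3-N5 bond is shared by a new three-membered ring of C3, the oxygen and N5 and a new four-membered ring of C3, C4, C1 and N5. C3 now bears four single bonds, to the oxygen, N5, C4 and the side-chain carbon, and N5 bears three, to the oxygen, C3 and C1.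

Counted from the minimum at the reactant end of the path: electronic energies, gas phase, geometries from B3LYP-D3(BJ)/def2-SVP throughout. From B3LYP/def2-SVP to B3LYP-D3(BJ)/def2-SVP this step's barrier goes from 95.9 kcal/mol to 95.5 kcal/mol: by -0.4 kcal/mol. In its class, 33 steps computed alike, the same change comes to +0.4 kcal/mol in the median and to between 0.0 kcal/mol and +0.7 kcal/mol in eight of ten: this step lies under the lower end of that span. A small median move, +0.4 kcal/mol: the allowance is what to mind; what carries over to a next step computed alike is the barrier at B3LYP/def2-SVP plus the class's median, with an allowance of 0.4 kcal/mol, as an estimate of the barrier at B3LYP-D3(BJ)/def2-SVP: in the class itself that held for eight of ten or more of the steps. With nothing added this step's barriers at B3LYP/def2-SVP and at B3LYP-D3(BJ)/def2-SVP lie 0.4 kcal/mol apart; the class's median added gives a sum of 96.3 kcal/mol, 0.8 kcal/mol away: outside the allowance; here the barrier at B3LYP/def2-SVP taken as it is lies nearer than the sum. This step belongs to the 33 steps counted.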